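In `C=C(C)[NH:8][C:1]1(C)[N:6]=[CH:7]1>>C=C(C)[NH:8][CH:7]1[N:6]=[C:1]1C` the ring carbon C1 carries a methyl group and the amine nitrogen N8; its ring neighbours are N6 and C7, and C7 carries one hydrogen. The steps of one class all share one pattern of changing bonds between the same elements; in this step a carbon-nitrogen bond forms, a carbon-nitrogen bond breaks, a carbon-nitrogen single bond becomes a double bond and a carbon-nitrogen double bond becomes a single bond; the members are steps that start from one molecule, taken from a public data set and computed anew. Membership goes by the changing bonds and by which of them share an atom, not by what else the molecule bears; the largest member has 10 non-hydrogen atoms.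

The reactant is an azirine, a three-membered ring of C1, N6 and C7 with its double bond between N6 and C7. C1 is the saturated ring carbon, with four single bonds. N8 bears one hydrogen and an isopropenyl group, whose alkene carbon is bonded straight to it. The amine nitrogen and the alkene make up an enamine. The step carries N8 from C1 over to C7, and these two ring carbons are bonded to each other. N8-C7 forms and C1-N8 breaks. In the same step C7-N6 drops to a single bond and C1-N6 rises to a double bond. The product is a new azirine with its double bond between C1 and N6: C7 is now the saturated ring carbon, bearing the hydrogen and N8, and C1 bears the methyl group alone.

Gas phase, electronic energies, barriers from the minimum at the reactant end of the path; the geometries come from B3LYP-D3(BJ)/def2-SVP. Between B3LYP/def2-SVP and B3LYP-D3(BJ)/def2-SVP this step's barrier moves by -0.2 kcal/mol: from 62.3 kcal/mol to 62.1 kcal/mol. Eight of ten of the 116 steps of its class computed alike show a move between -2.3 kcal/mol and 0.0 kcal/mol, with a median of -0.7 kcal/mol: this step lies inside that span. A median move of -0.7 kcal/mol is less than the scatter around it: the allowance counts for more than the median; the barrier at B3LYP-D3(BJ)/def2-SVP of a next step computed alike is estimated by its barrier at B3LYP/def2-SVP with the class's median added, give or take 1.6 kcal/mol: the sum lay that near in eight of ten or more of the steps counted. With nothing added this step's barrier at B3LYP/def2-SVP lies 0.2 kcal/mol from the one at B3LYP-D3(BJ)/def2-SVP; the class's median brings it to 61.6 kcal/mol, which is 0.5 kcal/mol off: within the allowance; for this one step adding the median widens the miss. This step is one of the 116 steps counted.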